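Look at the bonds in `COC[C:1]1=[CH:9][N:6](C(=O)OC)[CH2:8]1>>COC[C:1](/[CH:9]=[N:6]/C(=O)OC)=[CH2:8]`: N6-C8 has to break, and no new bond forms between atoms that were apart. The rest of the drawing rearranges around that break: C1-C8 rises to a double bond, N6-C9 rises to a double bond and C9-C1 drops to a single bond. The starting material `COC[C:1]1=[CH:9][N:6](C(=O)OC)[CH2:8]1` is a four-membered ring. C1 carries a methoxymethyl group and N6 a methoxycarbonyl group, and both stay in place in the open chain `C=C(/C=N/C(=O)OC)COC`. As drawn, from left to right, this step is a ring opening of N-acyl-2-azetines to N-acyl-1-azadienes.

For a chemist who wants to use this step, the questions are plain. How high is the climb to the saddle point? From which starting point is that climb counted? How far does the figure move when the same geometries go to other levels, and when a solvent is brought in? And where does the step end in energy?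

Energies are given in electronic energy at ωB97M-V/def2-TZVP//B3LYP-D3(BJ)/def2-SVP in the gas phase and a barrier is counted from the reactant at its lowest located minimum, unless something else is named. The ring has to get over a barrier of 35.7 kcal/mol at ωB97M-V/def2-TZVP//B3LYP-D3(BJ)/def2-SVP in the gas phase, in electronic energy, above the reactant at its lowest located minimum. Quoting a barrier means saying where the count begins. The minimum at the reactant end of the path is a starting point of its own. The same saddle point then carries a barrier of 33.9 kcal/mol at ωB97M-V/def2-TZVP//B3LYP-D3(BJ)/def2-SVP in the gas phase, in electronic energy, above the minimum at the reactant end of the path.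

What does the level of theory do to the number? With the saddle point and the minima on both sides kept as optimised at B3LYP-D3(BJ)/def2-SVP, the barrier in electronic energy above the reactant at its lowest located minimum in the gas phase comes to 33.9 kcal/mol at B3LYP-D3(BJ)/def2-SVP, 31.8 kcal/mol at B3LYP/6-31G(d), 38.6 kcal/mol at PBE0-D3(BJ)/def2-SVP, 40.1 kcal/mol at ωB97X-D/def2-SVP and 35.7 kcal/mol at ωB97M-V/def2-TZVP. Each shift can be read against the level that supplied the geometries. Taking them in turn, with B3LYP-D3(BJ)/def2-SVP as the reference, B3LYP/6-31G(d)//B3LYP-D3(BJ)/def2-SVP gives a barrier, counted from the reactant at its lowest located minimum, that is 2.1 kcal/mol lower, in electronic energy in the gas phase. In the same way, with B3LYP-D3(BJ)/def2-SVP as the reference, PBE0-D3(BJ)/def2-SVP//B3LYP-D3(BJ)/def2-SVP gives a barrier, counted from the reactant at its lowest located minimum, that is 4.7 kcal/mol higher, in electronic energy in the gas phase. Likewise, with B3LYP-D3(BJ)/def2-SVP as the reference, ωB97X-D/def2-SVP//B3LYP-D3(BJ)/def2-SVP gives a barrier, counted from the reactant at its lowest located minimum, that is 6.2 kcal/mol higher, in electronic energy in the gas phase.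

Last comes the solvent, the one thing here that a synthetic chemist picks by hand. Two continuum treatments of each of two solvents are on hand. For one solvent, the barrier, counted from the reactant at its lowest located minimum, falls by 1.3 kcal/mol on the way from the gas phase into a conductor-like polarizable continuum model of acetonitrile, at B3LYP-D3(BJ)/def2-SVP, in electronic energy. In its second treatment, the barrier, counted from the reactant at its lowest located minimum, moves by 0.9 kcal/mol on the way from the gas phase into the SMD (solvation model based on density) continuum model of acetonitrile, at B3LYP-D3(BJ)/def2-SVP, in electronic energy: the two values count as about the same. Turning to the other solvent, the barrier, counted from the reactant at its lowest located minimum, moves by 0.6 kcal/mol on the way from the gas phase into a conductor-like polarizable continuum model of toluene, at B3LYP-D3(BJ)/def2-SVP, in electronic energy: the two values count as about the same. In its second treatment, the barrier, counted from the reactant at its lowest located minimum, moves by 0.1 kcal/mol on the way from the gas phase into the SMD (solvation model based on density) continuum model of toluene, at B3LYP-D3(BJ)/def2-SVP, in electronic energy: the two values count as about the same.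

That leaves where the step leads, the open chain set against the ring. The open chain comes with a reaction energy of -12.1 kcal/mol at B3LYP-D3(BJ)/def2-SVP in the gas phase, in electronic energy, between the minima at the two ends of the path. The step ends on a reaction energy of -12.0 kcal/mol at ωB97M-V/def2-TZVP//B3LYP-D3(BJ)/def2-SVP in the gas phase, in electronic energy, between the minima at the two ends of the path.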